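The azide `CC[N:3]=[N+:5]=[N-:1]` is a chain of three nitrogens, N3, N5 and N1. N3 carries an ethyl group, N5 carries the positive formal charge and N1 the negative one, with nothing further attached to it. The alkyne `[CH:8]#[C:7]COC(=O)OC` has its triple bond between C7 and C8. C8 carries a hydrogen. C7 carries a methylene group. Through an oxygen atom, this methylene group is joined to a carbonate group capped by a methyl group. Drawn in full, the step is `CC[N:3]=[N+:5]=[N-:1].COC(=O)OC[C:7]#[CH:8]>>CC[n:3]1[n:5][n:1][c:7](COC(=O)OC)[cH:8]1`.

The step drawn here, read from left to right, is a 1,3-dipolar cycloaddition of an azide to an alkyne.

Two bonds form, N3-C8 and N1-C7. In the product N3 is joined to N5 and to C8, N1 to N5 and to C7, and C7 to C8. The ethyl group stays on N3, the hydrogen on C8 and the side chain on C7. So the nitrogen with the ethyl group bonds to the alkyne carbon with the hydrogen, and the end nitrogen with nothing on it bonds to the alkyne carbon with the side chain. The drawn product carries a ring of five atoms, three of them nitrogen. Neither reactant holds a ring.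

For all that comes now, unless something else is named, barriers are counted from the complex of the two partners and given in electronic energy, in the gas phase, at B3LYP-D3(BJ)/def2-SVP. Bond orders are Wiberg bond orders in the IAO basis. The two bonds to watch along the path are N3-C8 and N1-C7. 3% into the stretch of the path in which the bonds change, the electronic energy at B3LYP-D3(BJ)/def2-SVP in the gas phase stands at 13.6 kcal/mol above the complex of the two partners; N3-C8 is 2.42 Å long (bond order 0.09), N1-C7 is 2.55 Å long (0.07).

How high is the barrier?

The calculation finds a 19.1 kcal/mol barrier at B3LYP-D3(BJ)/def2-SVP in the gas phase, in electronic energy, above the complex of the two partners. Beside it stands a 21.9 kcal/mol barrier at ωB97M-V/def2-TZVP//B3LYP-D3(BJ)/def2-SVP in the gas phase, in electronic energy, above the complex of the two partners.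

Where along the path does the transition state lie?

The transition state is reached at 30% of the stretch of the path in which the bonds change.

How far have the bond changes come there?

Judged by how far the bond changes have come at the transition state, 22% on average (under 40% early, over 60% late), the transition state is early; the per cent of the stretch says where it lies on the way, which is another measure. Along the path the bonds change in one stage.

The atoms to read at the transition state are again N3 with C8 and N1 with C7. 30% into the stretch of the path in which the bonds change, the electronic energy at B3LYP-D3(BJ)/def2-SVP in the gas phase stands at 19.1 kcal/mol above the complex of the two partners; N3-C8 is 2.14 Å long (bond order 0.30), N1-C7 is 2.25 Å long (0.27).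

The path goes on beyond the point at 30% of that stretch: the energy there is still 89.0 kcal/mol above the minimum at the product end of the path. The step as drawn has a -69.9 kcal/mol reaction energy at B3LYP-D3(BJ)/def2-SVP in the gas phase, in electronic energy, between the minima at the two ends of the path.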